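Which bonds have to be made in `COC(=O)C[N:3]=[N+:9]=[N-:7].FC(F)C[C:6]#[CH:4]>>COC(=O)C[n:3]1[n:9][n:7][c:6](CC(F)F)[cH:4]1`? Two, as you can read off the drawing: N3-C4 and N7-C6. And which have to be broken? Look again: N3, N9 and N7 stay linked as a chain, and C4 stays joined to C6, so nothing is cut outright. The triple bond between C4 and C6 on the left becomes a ring bond on the right, and the chain of three nitrogens becomes part of that same ring, which has five atoms in the product. N3 carries the methylene group next to the methyl ester, C6 carries the difluoroethyl chain, and C4 keeps its hydrogen. The step drawn here, read from left to right, is a 1,3-dipolar cycloaddition of an azide to an alkyne.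

Where does the calculation come in? It optimised the saddle point and the minima on both sides at B3LYP-D3(BJ)/def2-SVP in the gas phase. At the saddle point the reacting atoms form a ring of five atoms. Every other level you meet today is a single point on those same geometries. So you have three open questions. How high is the barrier at the geometry's own level? What do the other levels give for this one saddle point? And by how much do they differ from the geometry's own level?

Unless the sentence names something else, read every energy as electronic energy at B3LYP-D3(BJ)/def2-SVP in the gas phase and every barrier as measured from the separated molecules. The calculation finds a barrier of 13.1 kcal/mol in electronic energy above the separated molecules at B3LYP-D3(BJ)/def2-SVP in the gas phase. Now keep the geometries and the basis set, change the functional, and you read a barrier of 18.6 kcal/mol in electronic energy above the separated molecules at B3LYP/def2-SVP//B3LYP-D3(BJ)/def2-SVP in the gas phase. Next, keep the functional of the geometry's own level and change the basis set: on those same geometries you read a barrier of 17.0 kcal/mol in electronic energy above the separated molecules at B3LYP-D3(BJ)/def2-TZVP//B3LYP-D3(BJ)/def2-SVP in the gas phase.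

What about the whole step, from one side to the other? Take the levels in the same order. You start from a -76.9 kcal/mol reaction energy in electronic energy between the separate, relaxed molecules of the two sides at B3LYP-D3(BJ)/def2-SVP in the gas phase. The change of functional comes with a -71.6 kcal/mol reaction energy in electronic energy between the separate, relaxed molecules of the two sides at B3LYP/def2-SVP//B3LYP-D3(BJ)/def2-SVP in the gas phase. The change of basis set comes with a -68.5 kcal/mol reaction energy in electronic energy between the separate, relaxed molecules of the two sides at B3LYP-D3(BJ)/def2-TZVP//B3LYP-D3(BJ)/def2-SVP in the gas phase.

Now the shifts in the barrier, level by level. With B3LYP-D3(BJ)/def2-SVP as the reference, B3LYP/def2-SVP//B3LYP-D3(BJ)/def2-SVP gives a barrier, counted from the separated molecules, that is 5.5 kcal/mol higher, in electronic energy in the gas phase. For the change of basis set, with B3LYP-D3(BJ)/def2-SVP as the reference, B3LYP-D3(BJ)/def2-TZVP//B3LYP-D3(BJ)/def2-SVP gives a barrier, counted from the separated molecules, that is 3.9 kcal/mol higher, in electronic energy in the gas phase.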